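What could be seen before any calculation, and what stayed hidden? The forecaster had the drawn reactant `[H]/[N:5]=[C:2](\[O:7][CH3:10])[NH:1]C=O`, the three products, and the bonds that change. It had no length, no energy and no bond order of the saddle point.

The drawing alone says this. H1 sits on N1, the nitrogen that carries the formyl group. H10 sits on C10, the methyl carbon bound to O7, and O7 is bound to C2. N1-H1 breaks, C10-H10 breaks, O7-C2 breaks, and H10-H1 forms. What leaves is `[H][H]`, next to `[CH2:10]=[O:7]` and `[NH:5]=[C:2]=[N:1]C=O`. The atoms H1, N1, C2, O7, C10 and H10 close a ring of six at the saddle point, and N5 stands outside that ring.

From there the forecaster reasoned toward a barrier. It argued that strong sigma bonds have to be given up for the new bond between the two hydrogens. It thought the fragments would win too small a stabilisation to pay for that, so the products should lie above the reactant and the barrier should stand above them again. The forecaster judged that the formyl group on N1 would make H1 more acidic, and it expected this to take something off the cost. Because it pictured the products as the higher end, the forecaster concluded that the transition state would be shifted toward them. It expected the bond from C10 to H10 to be stretched, and it thought the bond from N1 to H1 would be stretched somewhat less, since in the forecaster's view nitrogen lets its hydrogen go more readily in a transfer.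

What has to be known first is the geometry. Where does the methyl hydrogen start, and where is it at the saddle point? The optimised structures show C10-H10 at 1.10 Å at the reactant end of the path and then C10-H10 at 1.57 Å at the transition state. On that distance, the forecast of 1.45 Å for C10-H10 came out 0.12 Å too short, which counts as a hit.

How about the hydrogen on nitrogen? The same two places on the path have N1-H1 at 1.01 Å at the reactant end of the path and N1-H1 at 1.44 Å at the transition state. The forecast of 1.32 Å for N1-H1 came out 0.12 Å too short, which counts as a hit.

Two distances remain to complete the ring. The saddle point has H10-H1 at 0.91 Å and O7-C2 at 2.07 Å.

Lengths of different kinds of bond are awkward to set side by side, so a common scale is needed. For what comes next, the bond orders are of Wiberg's kind, in the IAO basis and the charges are IAO charges, at B3LYP-D3(BJ)/def2-SVP. On that scale C10-H10 has made 66% of its change in bond order at the transition state, and N1-H1 has made 64% of its change in bond order. For the pair of bonds to hydrogen, at the transition state, C10-H10 and N1-H1 are about equally far along. The other two bonds are placed as well: O7-C2 has made 78% of its change in bond order at the transition state, while H10-H1 has made 53% of its change in bond order. Over the whole set, the four forming and breaking bonds have made 65% of their change in bond order on average. As to where on the path the saddle point lies, the blind forecast that the transition state would be late holds: this is a late transition state.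

Does the ring open in separate episodes? According to the computed path, the path runs in one stage.

The remaining question is how high the saddle point stands, and that needs a convention for the energies: the level is ωB97M-V/def2-TZVP//B3LYP-D3(BJ)/def2-SVP in the gas phase and the energies are given in electronic energy, unless something else is named; a barrier is counted from the minimum at the reactant end of the path. Between the ends of the path the calculation finds a reaction energy of 53.5 kcal/mol in electronic energy between the minima at the two ends of the path at ωB97M-V/def2-TZVP//B3LYP-D3(BJ)/def2-SVP in the gas phase. The climb itself comes out as an 88.9 kcal/mol barrier in electronic energy above the minimum at the reactant end of the path at ωB97M-V/def2-TZVP//B3LYP-D3(BJ)/def2-SVP in the gas phase. Against that height, the blind forecast of 68.0 kcal/mol for the barrier in electronic energy above the minimum at the reactant end of the path at ωB97M-V/def2-TZVP//B3LYP-D3(BJ)/def2-SVP in the gas phase came out 20.9 kcal/mol too low.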